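Two reactions for my notes: `C/[N+:9]([CH2-:3])=[CH:7]/C.N#CC[CH:6]=[CH2:10]>>C[N:9]1[CH2:3][C@@H:6](CC#N)[CH2:10][C@@H:7]1C` and `C/[N+:9]([CH2-:3])=[CH:7]/[C:8](C)=[O:1].N#CC[CH:6]=[CH2:10]>>C[N:9]1[CH2:3][C@@H:6](CC#N)[CH2:10][C@@H:7]1[C:8](C)=[O:1]`.

Taken from left to right as drawn, the one reaction is a 1,3-dipolar cycloaddition of an azomethine ylide to an alkene and so is the other.

What stays the same in both: the left-hand side holds the alkene, with its double bond between C6 and C10 and a cyanomethyl group on C6, and an azomethine ylide with the methylene end C3 on N9. N9 also carries a methyl group and a double bond to C7. Formal charges on the ylide: plus on N9, minus on C3. The right-hand side of each reaction is one uncharged molecule, with a ring of five atoms running N9, C3, C6, C10, C7 and back to N9. It has two bonds that the left-hand side lacks: C7-C10 and C3-C6. C10-C6 drops to a single bond. The double bond from N9 to C7 is gone too, with a single bond left between those atoms, and no bond breaks outright.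

The one group that changes sits on C7: a methyl group in the methyl member, and in the acetyl member an acetyl group, joined through its carbonyl carbon C8, with O1 on C8. On the left-hand side C7 is the ylide carbon; on the right-hand side it is the ring carbon between N9 and C10. C7 is one of the atoms whose bonds change, and the group sits directly on it on both sides.

The reaction energies compared are electronic ones, for the gas phase; either member's reaction energy is a difference between the separate, relaxed molecules of the two sides: right-hand side less left-hand side; structures are not part of the comparison: reactants and products are those optimised at B3LYP-D3(BJ)/def2-SVP for both levels; two reaction energies within 1.0 kcal/mol of each other are too close to call; otherwise the more negative one is named as the lower.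

Taken at B3LYP-D3(BJ)/def2-SVP, the reaction energy is -68.6 kcal/mol in the methyl member's case and -51.8 kcal/mol in the acetyl member's; the difference comes to 16.8 kcal/mol, and the lower value belongs to the methyl member.

At ωB97M-V/def2-TZVP, -73.2 kcal/mol is computed as the reaction energy of the methyl member, -57.1 kcal/mol as that of the acetyl member: the methyl member is lower in reaction energy by 16.1 kcal/mol.

Subtracting the methyl member's reaction energy from the acetyl member's gives the energy of a formal exchange: the acetyl member's reaction forwards, the methyl member's backwards.

The step from B3LYP-D3(BJ)/def2-SVP to ωB97M-V/def2-TZVP changes the reaction energy of the methyl member by -4.6 kcal/mol and that of the acetyl member by -5.3 kcal/mol; with its sign, the difference is +16.8 kcal/mol before and +16.1 kcal/mol after the change, 0.7 kcal/mol apart.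

For this class the count runs over 381 pairs, which draw on 354 reactions: by size, reaction energies shift by 6.8 kcal/mol in the median and differences change by 0.6 kcal/mol; eight in ten differences change by no more than 1.3 kcal/mol; a lower member can be named at B3LYP-D3(BJ)/def2-SVP in 298 pairs: at ωB97M-V/def2-TZVP the same member is lower in 265, the other in 1, and the call is too close in 32; that count includes this pair.

For a pair of the class that was not counted, take the difference as it stands at B3LYP-D3(BJ)/def2-SVP and use that value at ωB97M-V/def2-TZVP: eight pairs out of ten stay within 1.3 kcal/mol; in 265 of the 298 ranked pairs the lower member stays the same; one reaction energy alone shifts by 6.8 kcal/mol in the median, at least double the 0.6 kcal/mol of a difference; what is measured is the change of level, not the error of either level.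

Carried over unchanged, this pair's difference would be off by 0.7 kcal/mol, within the 1.3 kcal/mol allowed; the methyl member stays the lower member, at B3LYP-D3(BJ)/def2-SVP and at ωB97M-V/def2-TZVP.

How often such an estimate holds was counted on some computed cases of the class; for further cases it may hold less often.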